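`C/[CH:8]=[CH:1]/[CH:7]=[CH:3]\[C:5](C1CCC1)=[C:4]=O`

A methyl group sits on C8 and a cyclobutyl group on C5 in the reaction `C/[CH:8]=[CH:1]/[CH:7]=[CH:3]\[C:5](C1CCC1)=[C:4]=O>>C[C@H:8]1[CH:1]=[CH:7][CH:3]=[C:5](C2CCC2)[C:4]1=O`. As drawn, from left to right, this step is a six-electron ring closure of a dienylketene to a cyclohexa-2,4-dienone. Read along the reactant from the methyl end: C8 and C1 are joined by a double bond, C1 and C7 by a single bond, C7 and C3 by a double bond, C3 and C5 by a single bond, and C5 and C4 by a double bond of the ketene unit, with the oxygen double-bonded to C4. C8 carries a hydrogen and the methyl group. C1, C7 and C3 each carry one hydrogen. C5 carries the cyclobutyl group, and C4 carries the oxygen and no hydrogen. The cyclobutyl group is a four-membered ring, and none of its bonds changes. The double bond between C8 and C1 is drawn trans, with the methyl group and C7 on opposite sides. The double bond between C7 and C3 is drawn cis, with C1 and C5 on the same side. The chain from C8 to C4 runs over six carbons, so joining its two ends closes a ring. C4-C8 forms as the one new bond. C4-C5 drops to a single bond, C3-C7 drops to a single bond, and C1-C8 drops to a single bond. C5-C3 rises to a double bond, and C7-C1 rises to a double bond. No bond to hydrogen changes, and the oxygen stays on C4. The product `C[C@H:8]1[CH:1]=[CH:7][CH:3]=[C:5](C2CCC2)[C:4]1=O` has a new six-membered ring, in which C8 now bears the methyl group and a hydrogen and is drawn as a stereocentre, and C4 is now a ketone carbon joined to C8 and C5.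

Gas phase, electronic energies, barriers from the reactant at its lowest located minimum; the geometries come from B3LYP-D3(BJ)/def2-SVP. From B3LYP-D3(BJ)/def2-SVP to ωB97M-V/def2-TZVP this step's barrier goes from 8.7 kcal/mol to 11.4 kcal/mol: by +2.7 kcal/mol. Eight of ten of the 83 steps of its class computed alike show a move between +2.2 kcal/mol and +3.4 kcal/mol, with a median of +2.8 kcal/mol: this step lies inside that span. Add the class's median to a barrier at B3LYP-D3(BJ)/def2-SVP: in eight of ten or more of these steps the sum lay within 0.6 kcal/mol of the barrier at ωB97M-V/def2-TZVP; on a next step of the class allow for as much. On this step itself 8.7 kcal/mol with the median added gives 11.5 kcal/mol, 0.1 kcal/mol from the 11.4 kcal/mol at ωB97M-V/def2-TZVP: within that allowance; without the median added the miss is 2.7 kcal/mol; this step is itself among the 83 steps counted.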